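In `C=C[C:5](=O)[CH:4](C)[C-:7]=[NH2+:6]>>C=C[C:5](=O)/[C:7]([NH2:6])=[CH:4]\C`, C5 is a ketone carbon bearing a vinyl group, C4 next to it bears a methyl group and one hydrogen, and C7 carries a formal negative charge beside N6, which carries a formal positive charge and two hydrogens.

In this step, as in every member of its class, a carbon-carbon bond forms, a carbon-carbon bond breaks, a carbon-carbon single bond becomes a double bond and a carbon-nitrogen double bond becomes a single bond; the members are steps that start from one molecule, all from a public data set and recomputed here.

The sorting looks at the changing bonds and at which of them share an atom, at nothing beyond in the molecule; the members hold up to 10 non-hydrogen atoms.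

How are the reacting atoms joined in the reactant? C4 stands between C5 and C7 and is bonded to both. The neighbours of C7 are C4 and N6 alone.

Which bonds change? C5-C7 forms and C5-C4 breaks, so the ketone carbon C5 passes from C4 to C7. C7-N6 drops to a single bond, and C7-C4 rises to a double bond.

What is new in the product? It is an enamine with a new double bond between C7 and C4, and the two formal charges are gone. C7 now bears the ketone carbon C5 and the amino group, and N6 is the nitrogen of that amino group.

What shape do the reacting atoms take at the saddle point? There C4, C5 and C7 form a three-membered ring, and N6 lies outside it.

Gas phase, electronic energies, barriers from the minimum at the reactant end of the path; the geometries come from B3LYP-D3(BJ)/def2-SVP.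

Between M06-2X/def2-TZVP and ωB97M-V/def2-TZVP this step's barrier moves by +2.0 kcal/mol: from 22.6 kcal/mol to 24.6 kcal/mol.

For that change the class's median is +2.1 kcal/mol over 137 steps computed alike; eight of ten lie between +1.2 kcal/mol and +2.8 kcal/mol; this step lies inside that span.

An estimate for a next step of the class computed alike: its barrier at M06-2X/def2-TZVP and the class's median on top, 0.9 kcal/mol either way, for the barrier at ωB97M-V/def2-TZVP; eight of ten or more of the counted steps bear that out.

If nothing is added, this step's barrier at M06-2X/def2-TZVP is 2.0 kcal/mol off the one at ωB97M-V/def2-TZVP; the class's median added gives a sum of 24.7 kcal/mol, 0.1 kcal/mol away: within the allowance.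

This step belongs to the 137 steps counted.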